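Start with the groups on the reacting atoms, straight off the drawing: `N#CC[N:6]=[N+:1]=[N-:3].C[C:5]#[C:4]c1cccc(C(F)(F)F)c1>>C[c:5]1[n:6](CC#N)[n:1][n:3][c:4]1-c1cccc(C(F)(F)F)c1`. As drawn, from left to right, this step is a 1,3-dipolar cycloaddition of an azide to an alkyne. The azide is a chain of three nitrogens, N6, N1 and N3. N6 is the substituted end and carries a cyanomethyl group, a methylene carbon joined to the cyano group. N1, in the middle, has the formal plus charge, and N3, at the free end, has the formal minus charge. The alkyne has a different group on each end and no hydrogen on either alkyne carbon. C5 carries a methyl group. C4 carries a phenyl ring directly, and that ring has a trifluoromethyl group meta to the point where C4 is attached. The two ends of the azide differ and so do the two ends of the alkyne, so the drawing picks one pairing out of two: N6 goes to the methyl-bearing C5, and N3 goes to the aryl-bearing C4. Two bonds form, N6-C5 and N3-C4. C5-C4 is a triple bond in the alkyne and a ring bond in the product. New in the product is a five-membered ring of three nitrogens and two carbons, with no formal charges. In it, C5 bears its methyl group beside the substituted N6, and C4 bears its aryl ring beside N3. Barriers from the complex of the two partners, in electronic energy, in the gas phase, on geometries optimised at B3LYP-D3(BJ)/def2-SVP. At B3LYP/def2-SVP this step's barrier is 22.9 kcal/mol, at B3LYP-D3(BJ)/def2-SVP 22.0 kcal/mol: a move by -0.9 kcal/mol. In its class 93 steps are computed alike, median move -1.0 kcal/mol; eight of ten are found in the span from -1.9 kcal/mol to +0.4 kcal/mol: this step lies inside that span. A median move of -1.0 kcal/mol is less than the scatter around it: the allowance counts for more than the median; for a next step computed alike expect the barrier at B3LYP-D3(BJ)/def2-SVP within 1.4 kcal/mol of its barrier at B3LYP/def2-SVP plus the class's median: in eight of ten cases or more a counted step stayed within the allowance. If nothing is added, this step's barrier at B3LYP/def2-SVP is 0.9 kcal/mol off the one at B3LYP-D3(BJ)/def2-SVP; the sum with the median, 21.9 kcal/mol, is 0.1 kcal/mol off, within the allowance. The 93 steps counted include this step.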